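In the carbodiimide `C[N:1]=[C:8]=[N:2]c1ccoc1`, C8 carries two doubly bonded nitrogens: N1 bears a methyl group, and N2 bears a furan ring, attached through a ring carbon that is not bonded to the ring oxygen. In acetic acid, `C[C:7](=[O:4])[OH:6]`, C7 carries a methyl group, the carbonyl oxygen O4 and the hydroxyl oxygen O6, and O6 holds H6. The product side of the case discussed here is the single molecule `C/[N:1]=[C:8](/[NH:2]c1ccoc1)[O:4][C:7](C)=[O:6]`. The step drawn here, read from left to right, is an addition of a carboxylic acid to a carbodiimide over a ring of six, giving the O-acylisourea.

Two bonds are new on the product side. C8-O4 forms between the carbonyl oxygen of the acid and the carbon that carries both nitrogens. N2-H6 forms at the nitrogen that bears the furan ring. One bond is gone: H6 passes from O6 to N2, and O6-H6 is lost. N2-C8 drops to a single bond, which leaves N2 with three single bonds, to C8, to the ring carbon and to the former H6. Within the acid fragment the two oxygens exchange their roles: O4-C7 drops to a single bond, and C7-O6 rises to a double bond. O6 is the carbonyl oxygen of the product's acetyl group, and O4 links C7 to C8. C8 has three neighbours in the product, all of them heteroatoms: N1 by a double bond, N2 and O4 by single bonds.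

Reaction energies are differences between the separate, relaxed molecules of the two sides; the comparison is of electronic energies in the gas phase; the geometries come from B3LYP-D3(BJ)/def2-SVP and stay the same at both levels. For this step the calculation gives a reaction energy of -20.2 kcal/mol at B3LYP-D3(BJ)/def2-SVP and of -17.8 kcal/mol at ωB97M-V/def2-TZVP: a shift of +2.4 kcal/mol. Within the class, over 49 counted steps, the same change of level shifts the reaction energy by +2.3 kcal/mol in the median, by +2.0 kcal/mol to +3.1 kcal/mol in eight of ten; this step is among those counted and lies inside that span. For a further step in this class, the estimate of the reaction energy at ωB97M-V/def2-TZVP is the value at B3LYP-D3(BJ)/def2-SVP plus 2.3 kcal/mol, usually to within 0.8 kcal/mol (how far the span above reaches from its median); the margin is on the shift between the two levels alone, not on how accurate either level is. Applied to this step, the rule turns -20.2 kcal/mol into -17.9 kcal/mol (plus 2.3 kcal/mol), where ωB97M-V/def2-TZVP gives -17.8 kcal/mol, 0.1 kcal/mol away, inside the margin.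

How often such an estimate holds was counted on some computed cases of the class; for further cases it may hold less often.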